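`CN(C)C(=O)[CH-:3][S@+:8](C)[CH2:2][CH:4]=[CH2:1]>>CN(C)C(=O)[C@H:3]([CH2:1][CH:4]=[CH2:2])[S:8]C`

`C[S@+:8]([CH2:2][CH:4]=[CH2:1])[CH-:3]c1ccc([N+](=O)[O-])cc1>>C[S:8][C@H:3](c1ccc([N+](=O)[O-])cc1)[CH2:1][CH:4]=[CH2:2]`

The two reactions shown share their class: either one, taken from left to right as drawn, is a [2,3]-sigmatropic rearrangement of an allylic sulfonium or ammonium ylide.

One change separates the two structures: the group on C3, a dimethylcarbamoyl group in the dimethylcarbamoyl member and a 4-nitrophenyl group in the 4-nitrophenyl member. Left-hand side of each: one net-neutral molecule with two formal charges outside any nitro group, plus on S8 and minus on C3. S8 carries a methyl group and an allyl chain attached through C2, with C4 in the middle and C1 as the methylene end. Right-hand side of each: one molecule with no formal charges outside any nitro group, the allyl chain now attached to C3 through C1.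

The bond changes are the same for both members. C1-C3 forms, and C2-S8 breaks. C4-C2 rises to a double bond, and C1-C4 drops to a single bond, so C2 is the methylene end on the right-hand side. S8 is a stereocentre on the left-hand side and C3 is one on the right-hand side.

The changed group sits directly on C3, one of the atoms whose bonds change, on both sides. In the dimethylcarbamoyl member its carbonyl carbon is the atom bonded to C3. In the 4-nitrophenyl member a ring carbon is bonded to C3, and the nitro group stands para to that carbon, further off from the changing bonds.

Reaction energies are ranked with their signs, the more negative being the lower, and not ranked at 1.0 kcal/mol or less apart; right-hand side less left-hand side, taken between the reactant and the product, each at its lowest located minimum: that is either member's reaction energy; structures are not part of the comparison: reactants and products are those optimised at B3LYP-D3(BJ)/def2-SVP for both levels; neither the kind of energy nor the medium changes: each number is an electronic reaction energy in the gas phase.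

The reaction energies at B3LYP-D3(BJ)/def2-SVP are -39.0 kcal/mol (the dimethylcarbamoyl member) and -43.8 kcal/mol (the 4-nitrophenyl member); the difference comes to 4.8 kcal/mol, and the lower value belongs to the 4-nitrophenyl member.

At ωB97M-V/def2-TZVP the dimethylcarbamoyl member shows a reaction energy of -36.7 kcal/mol, the 4-nitrophenyl member one of -46.2 kcal/mol: a difference of 9.5 kcal/mol, and the 4-nitrophenyl member lies lower.

The difference, the 4-nitrophenyl member's reaction energy less the dimethylcarbamoyl member's, is what a formal exchange would cost or give: the 4-nitrophenyl member's reaction forwards together with the dimethylcarbamoyl member's backwards.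

The shifts from B3LYP-D3(BJ)/def2-SVP to ωB97M-V/def2-TZVP are +2.3 kcal/mol (the dimethylcarbamoyl member) and -2.4 kcal/mol (the 4-nitrophenyl member); with its sign, the difference is -4.8 kcal/mol before and -9.5 kcal/mol after the change, 4.7 kcal/mol apart.

The count for this class covers 32 pairs built from 41 reactions: the median shift of a reaction energy is 1.3 kcal/mol in size, the median change of a difference 0.5 kcal/mol; eight in ten differences change by 2.0 kcal/mol or less; of 12 pairs with a lower member at B3LYP-D3(BJ)/def2-SVP, that member is still the lower at ωB97M-V/def2-TZVP in 11, the other one in none, and the call is too close in 1; the pairs counted for the class include this pair.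

If a pair is a new one of this class, the difference at B3LYP-D3(BJ)/def2-SVP serves as the estimate at ωB97M-V/def2-TZVP, to within 2.0 kcal/mol eight times out of ten; in 11 of the 12 ranked pairs the lower member stays the same; single reaction energies are shifted at least twice as much, 1.3 kcal/mol against 0.5 kcal/mol in the median; the accuracy of either level is not what these counts test.

The rule, applied to this pair, misses by 4.7 kcal/mol, outside the 2.0 kcal/mol allowed; at B3LYP-D3(BJ)/def2-SVP as at ωB97M-V/def2-TZVP, the lower reaction energy belongs to the 4-nitrophenyl member.

How often such an estimate holds was counted on some computed cases of the class; for further cases it may hold less often.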